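The step as drawn: `[CH:4](CN(C(=O)C)c1c(C(F)(F)F)cc(c[c:8]1)-c1nc(C#N)c2nc[nH]c2c1)=[CH2:1]>>c12c(C#N)nc(cc1[nH]cn2)-c1c[c:8]2c(c(c1)C(F)(F)F)N(C[C@H:4]2[CH2:1])C(=O)C`. On the left, C8 is the carbon of the benzene ring that carries the unpaired electron, and its neighbour in the ring bears the nitrogen. That nitrogen holds an acetyl group and the allyl chain, whose methylene joins it to C4, and C4 is double-bonded to the terminal carbon C1. The trifluoromethyl group sits on the other ring neighbour of the nitrogen-bearing carbon. The bicyclic ring system with its cyano group sits on the ring carbon two positions from C8.

On the right, C4-C8 is a new bond. C1-C4 becomes a single bond, and C1 is a methylene with the unpaired electron, attached to C4.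

This is a five-membered ring closure by an aryl radical onto an allyl group.

How far apart are C4 and C8 at the saddle point, and how long is the carbon-carbon double bond of the chain there, next to its length on either side? The transition state shows C4-C8 of length 2.32 Å in the transition structure and a C1-C4 distance of 1.34 Å at the transition state. The reactant has C1-C4 of length 1.32 Å at the path's reactant end. The product has a C4-C8 separation of 1.52 Å in the path's last minimum and a C1-C4 distance of 1.48 Å at the end of the path.

How high is the barrier to this ring closure, and where does the step come out in energy? Behind the structures and energies stands OrbMol v2, which is a neural network potential. On the energies, the measure is gas-phase electronic energy, from the starting minimum. The computation finds a barrier of 3.8 kcal/mol. The step comes with a reaction energy that comes to -33.4 kcal/mol from the first minimum to the last. The path was followed from a single starting conformer. The potential mimics ωB97M-V with def2-TZVPD.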